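`C[C:1]#[N+:6][N-:4][C:3](C1OCCO1)=[CH2:2]`

The one bond we have to make is C1-C2, and no bond is drawn as breaking: `C[C:1]#[N+:6][N-:4][C:3](C1OCCO1)=[CH2:2]>>C[C:1]1=[N:6][N:4]=[C:3](C2OCCO2)[CH2:2]1`. Let us walk along the chain on the board. C1 carries the methyl group and is triply bonded to N6, which bears a formal plus charge. N4 bears a formal minus charge. C3 carries the ring with two oxygens and is doubly bonded to the methylene end, C2. Closing C1-C2 joins the two ends of this chain of five atoms. On the way, N4-C3 rises to a double bond, C3-C2 drops to a single bond, and C1-N6 goes from triple to double as drawn. As drawn, from left to right, this step is a 1,5-electrocyclisation of an N-vinyl nitrile imine.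

Two questions stand on the board. How high is the saddle point of this closure? And what happens to that height when we change the starting point of the count, the level of theory or the medium? Unless something else is named, an energy here is an electronic energy at ωB97M-V/def2-TZVP on geometries from B3LYP-D3(BJ)/def2-SVP in the gas phase, and a barrier is counted from the reactant at its lowest located minimum. On that footing, the climb comes to a 15.3 kcal/mol barrier in electronic energy above the reactant at its lowest located minimum at ωB97M-V/def2-TZVP//B3LYP-D3(BJ)/def2-SVP in the gas phase. One molecule reacts here, so we have no separated partners to count from. The minimum at the reactant end of the path is a starting point of its own, and from it we write a 15.3 kcal/mol barrier in electronic energy above the minimum at the reactant end of the path at ωB97M-V/def2-TZVP//B3LYP-D3(BJ)/def2-SVP in the gas phase.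

Now the level of theory. Keeping the structures of the saddle point and of the minima on both sides as B3LYP-D3(BJ)/def2-SVP gave them, the barrier in electronic energy above the reactant at its lowest located minimum in the gas phase is 18.4 kcal/mol at B3LYP-D3(BJ)/def2-SVP, 17.2 kcal/mol at B3LYP/6-31G(d), 18.1 kcal/mol at M06-2X/6-31G(d) and 15.3 kcal/mol at ωB97M-V/def2-TZVP. Taking the levels one at a time, in electronic energy in the gas phase, the change from B3LYP-D3(BJ)/def2-SVP to B3LYP/6-31G(d)//B3LYP-D3(BJ)/def2-SVP lowers the barrier, counted from the reactant at its lowest located minimum, by 1.2 kcal/mol. For the remaining comparison, in electronic energy in the gas phase, the change from B3LYP-D3(BJ)/def2-SVP to M06-2X/6-31G(d)//B3LYP-D3(BJ)/def2-SVP moves the barrier, counted from the reactant at its lowest located minimum, by 0.3 kcal/mol, which counts as about the same.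

Last come the continuum media. Going from the gas phase to a conductor-like polarizable continuum model of acetonitrile at B3LYP-D3(BJ)/def2-SVP, in electronic energy, moves the barrier, counted from the reactant at its lowest located minimum, by 0.1 kcal/mol, which counts as about the same. Beside it, going from the gas phase to the SMD (solvation model based on density) continuum model of acetonitrile at B3LYP-D3(BJ)/def2-SVP, in electronic energy, moves the barrier, counted from the reactant at its lowest located minimum, by 0.0 kcal/mol, which counts as about the same. We turn to the other pair of media: going from the gas phase to a conductor-like polarizable continuum model of toluene at B3LYP-D3(BJ)/def2-SVP, in electronic energy, moves the barrier, counted from the reactant at its lowest located minimum, by 0.1 kcal/mol, which counts as about the same, and going from the gas phase to the SMD (solvation model based on density) continuum model of toluene at B3LYP-D3(BJ)/def2-SVP, in electronic energy, moves the barrier, counted from the reactant at its lowest located minimum, by 0.5 kcal/mol, which counts as about the same.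

Where does the closure lead? The step has a reaction energy of -38.0 kcal/mol in electronic energy between the minima at the two ends of the path at B3LYP-D3(BJ)/def2-SVP in the gas phase. The step also has a reaction energy of -49.0 kcal/mol in electronic energy between the minima at the two ends of the path at ωB97M-V/def2-TZVP//B3LYP-D3(BJ)/def2-SVP in the gas phase.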